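`[H]/N=C1\[C-:1](C)[C@@H:6](C)[N+:7]1=C`

The forecaster thought first of a four-membered ring that carries both charges: a carbanion at C1 and a cationic N7, with C6 between them. The reactant is `[H]/N=C1\[C-:1](C)[C@@H:6](C)[N+:7]1=C` and the product is `[H]/N=C([N:7]=C)\[C:1](C)=[CH:6]/C`. As drawn, C6-N7 breaks, the ring opens, and both formal charges are gone in the product. C1-C6 rises to a double bond.

What would push the step forward? The forecaster reasoned that opening the small ring should release energy. It reasoned also that cancelling the two charges into a neutral conjugated chain should place the product much lower than the reactant.

Where would that put the transition state? The forecaster inferred that so strongly favourable a step should have an early transition state. It expected the breaking bond to be only moderately stretched there, and the link from C1 to C6 should still look mostly single.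

How high would the barrier be? The forecaster expected a small barrier for an opening with this much driving force. It reasoned that the twist of the opening would briefly interrupt the conjugation of the carbanion with the imine. It thought, too, that a sigma bond to a cationic nitrogen would resist breaking, so the step should keep a real barrier.

What does the geometry look like? The calculation starts from C6-N7 at 1.49 Å at the reactant end of the path and finds C6-N7 at 1.87 Å at the transition state. The saddle point has a single imaginary frequency of 568i cm-1, and the path has a single stage.

How far has the bonding changed there? A word on definitions: bond orders are Wiberg bond orders in the IAO basis and charges are IAO charges, at B3LYP-D3(BJ)/def2-SVP. The calculation gives C6-N7 with a bond order of 0.54 at the transition state and C1-C6 with a bond order of 1.25. By this count, C6-N7 stands at 42% of its change in bond order.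

Where does the charge go? The calculation gives N7 with a charge of 0.02 e at the reactant end of the path and N7 with a charge of -0.11 e at the transition state. For the carbon end it gives C6 with a charge of 0.02 e at the reactant end of the path and C6 with a charge of 0.04 e at the transition state.

What of the energies? The convention is this: unless something else is named, an energy here is an electronic energy at ωB97M-V/def2-TZVP on geometries from B3LYP-D3(BJ)/def2-SVP in the gas phase, and a barrier is counted from the minimum at the reactant end of the path. The calculation gives a reaction energy of -36.8 kcal/mol in electronic energy between the minima at the two ends of the path at ωB97M-V/def2-TZVP//B3LYP-D3(BJ)/def2-SVP in the gas phase. For the climb it gives a barrier of 16.3 kcal/mol in electronic energy above the minimum at the reactant end of the path at ωB97M-V/def2-TZVP//B3LYP-D3(BJ)/def2-SVP in the gas phase.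

Now the guesses, one at a time. On the length of the breaking bond, the blind forecast of 2.00 Å for C6-N7 at the transition state came out 0.13 Å too long, which counts as a hit. On the place of the saddle point along the path, the blind forecast that the transition state would be early does not hold: this is a central transition state. On the height of the climb, the blind forecast of 10.0 kcal/mol for the barrier in electronic energy above the minimum at the reactant end of the path at ωB97M-V/def2-TZVP//B3LYP-D3(BJ)/def2-SVP in the gas phase came out 6.3 kcal/mol too low.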